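`FC(F)(F)[C:8](=[N+:4]=[N-:6])/[CH:7]=[N:3]/c1ccccc1Cl`

What sits on the reacting atoms as drawn? The trifluoromethyl group stands on C8, the carbon of the diazo unit, whose chain runs on through N4 to the terminal nitrogen N6. Next to C8 comes C7, which carries a single hydrogen and joins the imine nitrogen N3 by a double bond. N3 itself bears a phenyl ring with a chlorine on the carbon beside the point of attachment. N4 carries the formal positive charge and N6 the formal negative one. The whole change reads `FC(F)(F)[C:8](=[N+:4]=[N-:6])/[CH:7]=[N:3]/c1ccccc1Cl>>FC(F)(F)[c:8]1[n:4][n:6][n:3](-c2ccccc2Cl)[cH:7]1`.

Which bonds does the drawing change? N3-N6 forms, and it is the one new bond; the drawing breaks none. The product as drawn holds a five-membered ring. Its ring atoms are C8, N4, N6, N3 and C7. N3-C7 and N4-C8 drop to single bonds, and C7-C8 rises to a double bond. The trifluoromethyl group and the chlorophenyl ring stay on their atoms. The step drawn here, read from left to right, is a ring closure of an alpha-diazoimine to a 1,2,3-triazole.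

How high should the climb be, and how far down should the step go? The forecaster reasoned that the diazo group and N3 would have to come onto the same side of the C7-C8 bond. That small cost should add to the barrier. The forecaster thought the polarity of the two ends would ease the closure. It reasoned that the trifluoromethyl group should leave N6 a bit less nucleophilic and raise the barrier slightly, though it was probably mistaken to treat N6 as the nucleophile, since the terminal nitrogen is the electrophilic end of a diazo group. The chlorophenyl ring was expected to be mostly a spectator. The forecaster reasoned that an open diazo chain becoming a triazole with one more sigma bond should release a large amount of energy.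

How high is the climb in the calculation? The setting, unless another is named: electronic energy, ωB97M-V/def2-TZVP//B3LYP-D3(BJ)/def2-SVP, the gas phase, with a barrier measured from the reactant at its lowest located minimum. The calculation gives the closure an 8.3 kcal/mol barrier at ωB97M-V/def2-TZVP//B3LYP-D3(BJ)/def2-SVP in the gas phase, in electronic energy, above the reactant at its lowest located minimum. The blind forecast of 19.0 kcal/mol for the barrier in electronic energy above the reactant at its lowest located minimum at ωB97M-V/def2-TZVP//B3LYP-D3(BJ)/def2-SVP in the gas phase came out 10.7 kcal/mol too high.

What do other levels make of the same geometries? With the saddle point and the minima on both sides kept as optimised at B3LYP-D3(BJ)/def2-SVP, the barrier in electronic energy above the reactant at its lowest located minimum in the gas phase comes to 5.2 kcal/mol at B3LYP-D3(BJ)/def2-SVP, 5.9 kcal/mol at B3LYP/6-31G(d), 6.6 kcal/mol at B3LYP-D3(BJ)/def2-TZVP and 8.3 kcal/mol at ωB97M-V/def2-TZVP. Set against the level of the geometries, from B3LYP-D3(BJ)/def2-SVP to B3LYP/6-31G(d)//B3LYP-D3(BJ)/def2-SVP the barrier, counted from the reactant at its lowest located minimum, moves by 0.7 kcal/mol: the two values count as about the same; both barriers are in electronic energy in the gas phase. The second comparison runs along the same line: from B3LYP-D3(BJ)/def2-SVP to B3LYP-D3(BJ)/def2-TZVP//B3LYP-D3(BJ)/def2-SVP the barrier, counted from the reactant at its lowest located minimum, rises by 1.4 kcal/mol; both barriers are in electronic energy in the gas phase.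

Does a continuum around the molecule change the height? Going from the gas phase to a conductor-like polarizable continuum model of acetonitrile at B3LYP-D3(BJ)/def2-SVP, in electronic energy, moves the barrier, counted from the reactant at its lowest located minimum, by 0.7 kcal/mol: the two values count as about the same. A second model of that solvent comes next: going from the gas phase to the SMD (solvation model based on density) continuum model of acetonitrile at B3LYP-D3(BJ)/def2-SVP, in electronic energy, moves the barrier, counted from the reactant at its lowest located minimum, by 0.2 kcal/mol: the two values count as about the same. The other solvent is treated in the same two ways. Going from the gas phase to a conductor-like polarizable continuum model of toluene at B3LYP-D3(BJ)/def2-SVP, in electronic energy, moves the barrier, counted from the reactant at its lowest located minimum, by 0.4 kcal/mol: the two values count as about the same. Likewise, going from the gas phase to the SMD (solvation model based on density) continuum model of toluene at B3LYP-D3(BJ)/def2-SVP, in electronic energy, moves the barrier, counted from the reactant at its lowest located minimum, by 0.2 kcal/mol: the two values count as about the same.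

Where does the step lead? The closure shows a -23.4 kcal/mol reaction energy at ωB97M-V/def2-TZVP//B3LYP-D3(BJ)/def2-SVP in the gas phase, in electronic energy, between the minima at the two ends of the path. It also shows a -23.4 kcal/mol reaction energy at ωB97M-V/def2-TZVP//B3LYP-D3(BJ)/def2-SVP in the gas phase, in electronic energy, between the reactant and the product, each at its lowest located minimum. The calculation adds a -19.2 kcal/mol reaction energy at B3LYP-D3(BJ)/def2-SVP in the gas phase, in electronic energy, between the minima at the two ends of the path. The blind forecast of -36.0 kcal/mol for the reaction energy in electronic energy between the reactant and the product, each at its lowest located minimum at ωB97M-V/def2-TZVP//B3LYP-D3(BJ)/def2-SVP in the gas phase came out 12.6 kcal/mol too low.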